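`C/[N:5]=[CH:8]/[C:6](Cl)=[C:2](/C)[CH3:7]>>C[NH:5]/[CH:8]=[C:6](/Cl)[C:2](C)=[CH2:7]`

`C/[N:5]=[CH:8]/[C:6](C1CCC1)=[C:2](/C)[CH3:7]>>C[NH:5]/[CH:8]=[C:6](/C1CCC1)[C:2](C)=[CH2:7]`

Read from left to right, both reactions drawn here are of one class: each is a [1,5] sigmatropic shift of hydrogen from a methyl group, cis to the imine carbon and facing the lone pair of nitrogen, to the nitrogen of a 1-azadiene, giving a dienamine.

Both the chloro member and the cyclobutyl member start from the same skeleton, an imine joined to an alkene. A methyl group sits on N5, N5 is double-bonded to C8, C8 is joined to C6, C6 is double-bonded to C2, and C2 carries two methyl groups. C7 is the carbon of the methyl group that reacts. Its hydrogen H7 moves across to N5: the H7-N5 bond forms and the H7-C7 bond breaks. Along the chain, C7-C2 rises to a double bond, C2-C6 drops to a single bond, C6-C8 rises to a double bond, and C8-N5 drops to a single bond.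

The one change between the two reactions is the group on C6: a chlorine atom in the chloro member, a cyclobutyl group in the cyclobutyl member. The cyclobutyl group is a four-membered carbon ring, attached through one of its ring carbons. C6 is the middle atom of the chain from N5 to C7. It is two bonds from each of those atoms, and its own bonds to C2 and C8 are the ones that change. Each product is a dienamine: N5 carries the former H7 and its methyl group, with double bonds between C6 and C8 and between C2 and C7, so C7 is a methylene end.

A barrier means, for both members, the height above the reactant at its lowest located minimum; which barrier is the lower is said only for gaps over 1.0 kcal/mol; no structure is optimised anew for the other kind of energy: geometries and harmonic frequencies are those of B3LYP-D3(BJ)/def2-SVP; the numbers compared are barriers at B3LYP-D3(BJ)/def2-SVP in the gas phase; the zero-point-corrected energy is the electronic energy plus the zero-point energy of the harmonic vibrations.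

The chloro member's barrier stands at 26.2 kcal/mol and the cyclobutyl member's at 23.8 kcal/mol in electronic energy; between the two lies a gap of 2.4 kcal/mol, the cyclobutyl member being the lower.

For the chloro member the barrier in the zero-point-corrected energy is 23.5 kcal/mol, for the cyclobutyl member it is 20.9 kcal/mol: the cyclobutyl member has the lower barrier, by 2.6 kcal/mol.

From electronic energy to the zero-point-corrected energy the chloro member's barrier moves by -2.7 kcal/mol and the cyclobutyl member's by -2.9 kcal/mol; the gap, the cyclobutyl member's barrier less the chloro member's, goes from -2.4 kcal/mol to -2.6 kcal/mol: a move of 0.2 kcal/mol.

Taking the counted pairs of the class together, 59 pairs of 47 reactions, by size, the median move is 2.8 kcal/mol for a barrier and 0.1 kcal/mol for a gap, and eight gaps of ten move by 0.2 kcal/mol or less; counted over the 44 pairs whose gap is called in electronic energy: the same order in the zero-point-corrected energy in 43, the other order in none, too close to call in 1; this pair is one of those counted.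

With a further pair of the class in view, what the gap is in electronic energy serves as the estimate in the zero-point-corrected energy, and eight of ten stay within 0.2 kcal/mol of that; the barriers themselves move at least twice as far: 2.8 kcal/mol in the median against 0.1 kcal/mol; what is counted is what the change of the kind of energy does to a pair's gap, not the error of the harmonic treatment.

The gap of this pair moves by 0.2 kcal/mol, which lies within the 0.2 kcal/mol that covers eight cases of ten; the pair's order holds: the cyclobutyl member has the lower barrier in electronic energy and in the zero-point-corrected energy.

How often such an estimate holds was counted on some computed cases of the class; for further cases it may hold less often.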